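`C[c:11]1[n:9][cH:7][cH:6][n:10][n:1]1.CS/[CH:3]=[CH:2]/C`

A methyl group stands on C11 of `C[c:11]1[n:9][cH:7][cH:6][n:10][n:1]1`, flanked by the ring nitrogens N1 and N9, while C6 of the same ring bears a hydrogen and stands between N10 and C7. The ring has six atoms, three of them nitrogen, and C11 and C6 lie three bonds apart by either path round it. In `CS/[CH:3]=[CH:2]/C` the carbon-carbon double bond C2-C3 carries a methyl group on C2 and, on C3, a sulfur atom that bears its own methyl group; each of these two carbons also holds one hydrogen, and the methyl group and the sulfur stand trans across the double bond as drawn. The product as drawn is `CS[C@@H:3]1[C@@H:6]2[CH:7]=[N:9][C@@:11](C)([N:1]=[N:10]2)[C@H:2]1C`. Its connectivity has C11 bonded to C2 and C6 bonded to C3: C11-C2 and C6-C3 are the new bonds, two bonds form in all, and none breaks. Every heavy atom of both partners stays in the product. C11 and C6 become bridgeheads, linked by three bridges of two atoms each: C2 and C3, N1 and N10, N9 and C7. Any two of these bridges close a six-membered ring with the bridgeheads. The methyl-bearing C2 ends up next to the methyl-bearing C11, and the sulfur-bearing C3 next to C6, which keeps its hydrogen. Within the former ring, N1-N10 and N9-C7 are the double bonds left as drawn, and C2-C3 drops to a single bond. How high is the barrier to this step?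

Each number in a solvent rests on single points at the gas-phase geometries, in electronic energy at B3LYP-D3(BJ)/def2-SVP, and is set against the gas phase; the barrier is counted from the complex of the two partners; up to 0.5 kcal/mol counts as about the same. The calculation gives this step a barrier of 29.1 kcal/mol in the gas phase. The conductor-like model lowers the barrier by 0.9 kcal/mol in acetonitrile and lowers it by 0.5 kcal/mol in toluene: the second counts as about the same as in the gas phase. SMD lowers the barrier by 0.5 kcal/mol in acetonitrile and raises it by 0.4 kcal/mol in toluene: both count as about the same as in the gas phase. For toluene SMD leaves the barrier 0.9 kcal/mol above the conductor-like model's, the larger of the two gaps between the models. By charge is meant the IAO charge. The labelled atoms are the six ring atoms C11, N9, C7, C6, N10 and N1 of the heterocycle and the two alkene carbons C2 and C3; at them C11-C2 and C6-C3 form, N1-N10 and N9-C7 rise to double bonds, and C11-N1, N10-C6, C11-N9, C7-C6 and C2-C3 drop to single bonds. Signs aside, the labelled atoms bear about as much charge at the transition state as at the reactant end of the path. Of every 100 steps computed alike whose labelled atoms bear about as much charge, signs aside, at the transition state, acetonitrile in the conductor-like model lowers the barrier in 51, leaves it about the same in 33 and raises it in 16: this step is one of the 51 with the lower barrier; in SMD acetonitrile leaves this step's barrier about the same.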